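Here is the step on the board today: `COC([C@H:2]1[C@@H](CCCCN1c1ccc(cc1)Cl)C(OC)=O)=O.O=C1[N:9]([O:8])C(c2c1cccc2)=O>>O(C)C([C:2]1[C@@H](CCCCN1c1ccc(Cl)cc1)C(OC)=O)=O.C1(=O)[N:9](C(c2ccccc21)=O)[OH:8]`. The forecaster thought at once that C2 should be an unusually activated site, with the ring nitrogen and an ester group on one carbon. In kind, the step is a hydrogen atom transfer to the phthalimide N-oxyl radical.

Read the drawing with me. The ring of the substrate has seven members. C2 is a ring atom and bears H2, an ester group and the nitrogen, and that nitrogen carries a para-chlorophenyl group. H2-O8 forms and C2-H2 breaks. O8 is bonded to N9 of the phthalimide oxyl. The forecaster was given the drawings, the bonds that change, the method and the questions, and no number.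

What did it make of C2? It reasoned that the radical left behind would be stabilised from two sides, by the nitrogen lone pair and by the ester carbonyl. It concluded that the carbon-hydrogen bond should be much weaker than an ordinary tertiary one. The forecaster argued that the electrophilic oxyl should also gain from polar matching with the amine-bearing carbon.

What would hold the barrier up? The aryl ring should compete for the nitrogen lone pair. The ester group should make the hydrogen less hydridic. The forecaster assumed that turning the breaking bond towards the lone pair would cost some energy. The forecaster judged that this oxyl would bring a real intrinsic barrier even to an exothermic step. The forecaster weighed these costs and named a figure for the barrier.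

And the geometry? The forecaster reasoned that an exothermic step should have an early transition state. The breaking carbon-hydrogen bond should be only moderately stretched, and the forming oxygen-hydrogen bond should remain somewhat longer.

Now to the calculation. Counting starts at the partners' complex, with gas-phase electronic energy. The neural network potential OrbMol v2 provided both geometries and energies. The potential was fitted to ωB97M-V/def2-TZVPD. A small network taught on like steps at the potential's target DFT level adjusted the electronic energies and left the geometries unchanged.

How high is the climb? The step comes with an activation barrier of 21.9 kcal/mol. The blind forecast of 9.0 kcal/mol for the barrier came out 12.9 kcal/mol too low. A single conformer and arrangement of the partners was followed, and a lower one may exist.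

Look at the oxyl next. The calculation shows N9-O8 of length 1.25 Å at the reactant end of the path, N9-O8 measuring 1.33 Å at the saddle point and N9-O8 measuring 1.37 Å at the product end of the path.

Now the bond to oxygen: you have H2-O8 measuring 0.98 Å at the product end of the path and H2-O8 measuring 1.30 Å in the transition state. The guess of 1.31 Å for H2-O8 ended up 0.01 Å too long.

And the bond to carbon? Here the computed structures offer C2-H2 measuring 1.09 Å in the path's first minimum and C2-H2 measuring 1.30 Å at the saddle point. The guess of 1.25 Å for C2-H2 lay 0.05 Å too short. Zero-point energy is not part of the electronic energies, while a hydrogen moves in this step. Not drawn is a hydrogen bond at the end, from the former H2 to a carbonyl oxygen (two bonds from C2).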